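Start at the reactant end of the path, before any bond has started to change, with the step as drawn: `COC(=O)O[C:4]([CH2:3][O:2][CH:6]=[CH2:5])=[CH2:1]>>COC(=O)O[C:4](=[CH2:3])[CH2:1][CH2:5][CH:6]=[O:2]`. The left side is `[CH2:5]=[CH:6][O:2][CH2:3][C:4](=[CH2:1])OC(=O)OC`, an open chain with one ether oxygen, O2. On one side of O2 sits C6, a carbon with one hydrogen, double-bonded to the methylene end C5. On the other side of O2 sits the methylene carbon C3, attached to C4, and C4 is double-bonded to the methylene end C1. Walking along the chain, the six reacting atoms run C1, C4, C3, O2, C6, C5.

The step drawn here, read from left to right, is a Claisen-type [3,3]-sigmatropic rearrangement of an allyl vinyl or allyl aryl ether, sulfide or amine.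

Now the bookkeeping, one bond at a time. C5-C1 forms, and this joins the two methylene ends of the chain. O2-C3 breaks in the same step, and the ether link is lost. That leaves four bonds whose order changes, two on each side of the chain. On the oxygen side, C6-O2 rises to a double bond and C5-C6 drops to a single bond. On the other side, C3-C4 rises to a double bond and C4-C1 drops to a single bond. So one bond forms, one breaks, and the four others change order.

The right side is `[CH2:3]=[C:4]([CH2:1][CH2:5][CH:6]=[O:2])OC(=O)OC`, again an open chain and an isomer of the reactant. C6 is now an aldehyde carbon, with O2 as its oxygen. C5 and C1 are two methylene carbons in a row, linking C6 to C4. C3 is now the methylene end of the double bond at C4, so that end of the product is an enol carbonate.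

What does this step bear at the reacting atoms? C4 carries a methyl carbonate group, attached through an oxygen, on both sides of the arrow. The group's carbonyl and its methoxy end stand outside the reacting atoms and are drawn unchanged. It is the one substituent on the six reacting atoms. C1, C3 and C5 each have two hydrogens and C6 has one. C4 is thus the neighbour of C1, which gains the new bond, and of C3, which loses its bond to oxygen. In the calculation, the reacting atoms at the saddle point form a ring of six atoms, in a boat shape.

At B3LYP-D3(BJ)/def2-SVP in the gas phase: electronic energies, counted from the minimum at the reactant end of the path; a bond's progress is the share made of its change in Wiberg bond order between the path's two ends. The barrier comes to 32.0 kcal/mol, the reaction energy to -17.7 kcal/mol. The saddle point has C5-C1 at 2.36 Å (bond order 0.32) and O2-C3 at 1.92 Å (bond order 0.43). There the two forming and breaking bonds have come 43% of their way on the mean; in its class, 2,117 steps computed alike, the median is 44% and eight of ten lie between 37% and 54%: this step lies inside that span. These steps split at their median reaction energy, -16.3 kcal/mol: the more downhill half has its saddle points at a median of 41%, the other half at 46%: in this class the bonds have come less far at the saddle points of the more downhill steps; this step is of the more downhill half. Three classes, computed alike and ordered by their median reaction energies, each with that median and, behind it, the median of how far the bonds have come at its saddle points: a 1,3-dipolar cycloaddition of an azomethine imine to an alkyne, 57 steps: -58.7 kcal/mol, 24%; this step's class, 2,117 steps: -16.3 kcal/mol, 44%; a loss of dinitrogen from a 2,5-disubstituted tetrazole to a nitrile imine, 74 steps: +20.4 kcal/mol, 68%. Within 10 points of the median of this step's class: there lie eight of ten or more of its steps, and so much a next step of the class has to allow for; less far the more downhill that next step is.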